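`O=C1CC[N+:3](=[CH2:6])[N-:1]1.CC/[CH:9]=[N:7]/C`

Two bonds have to be made, C6-C9 and N1-N7, in `O=C1CC[N+:3](=[CH2:6])[N-:1]1.CC/[CH:9]=[N:7]/C>>CC[C@H:9]1[CH2:6][N:3]2CCC(=O)[N:1]2[N:7]1C`. C6-N3 drops to a single bond, and C9-N7 drops to a single bond. The atoms C9, C6, N3, N1 and N7 end up in a new ring of five atoms, and the ring of five atoms drawn in `[CH2:6]=[N+:3]1CCC(=O)[N-:1]1` is still there in `CC[C@H:9]1[CH2:6][N:3]2CCC(=O)[N:1]2[N:7]1C`. The step drawn here, read from left to right, is a 1,3-dipolar cycloaddition of an azomethine imine to an imine. This way round is one of two ways in which these two partners could add; calculation alone does not settle which way such partners take in an experiment. At the saddle point the reacting atoms form a ring of five atoms, and the shape is endo: the ethyl group on C9 points to the side of N3.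

A sceptic wants three things settled here. How high is the climb to that saddle point? From which zero is it counted? And what becomes of the number under another level of theory? The drawing answers none of them.

Terms come ahead of any figure: the setting, unless another is named: electronic energy, ωB97M-V/def2-TZVP//B3LYP-D3(BJ)/def2-SVP, the gas phase, with a barrier measured from the separated molecules. The step then faces a barrier that comes to 19.5 kcal/mol in electronic energy above the separated molecules at ωB97M-V/def2-TZVP//B3LYP-D3(BJ)/def2-SVP in the gas phase.

Now the zero itself needs checking. The two partners are drawn as separate molecules, yet the reactant end of the path is a minimum of its own, the complex that they form. Counting from there, the step faces a barrier that comes to 25.9 kcal/mol in electronic energy above the complex of the two partners at ωB97M-V/def2-TZVP//B3LYP-D3(BJ)/def2-SVP in the gas phase. And on the level that optimised the geometries, how far apart do the two zeros lie? Counted from the complex of the two partners the barrier in electronic energy at B3LYP-D3(BJ)/def2-SVP in the gas phase is 8.1 kcal/mol higher than counted from the separated molecules. Keep basis-set superposition in mind: with a double-zeta basis, partners that sit close use each other's basis functions, so the complex and the saddle point both come out a few kcal/mol too low relative to the separated molecules.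

That leaves the third question. Keep the structures fixed and change the method for the energy: what happens to the barrier? On the geometries optimised at B3LYP-D3(BJ)/def2-SVP, the saddle point's and those of the minima on both sides, the barrier in electronic energy above the separated molecules in the gas phase comes to 13.9 kcal/mol at B3LYP-D3(BJ)/def2-SVP, 22.3 kcal/mol at B3LYP/6-31G(d), 12.2 kcal/mol at PBE0-D3(BJ)/def2-SVP, 17.6 kcal/mol at ωB97X-D/6-311+G(d,p) and 19.5 kcal/mol at ωB97M-V/def2-TZVP. Each change also needs stating against the level of the geometries. One by one, going from B3LYP-D3(BJ)/def2-SVP to B3LYP/6-31G(d)//B3LYP-D3(BJ)/def2-SVP, in electronic energy in the gas phase, raises the barrier, counted from the separated molecules, by 8.4 kcal/mol. Next, going from B3LYP-D3(BJ)/def2-SVP to PBE0-D3(BJ)/def2-SVP//B3LYP-D3(BJ)/def2-SVP, in electronic energy in the gas phase, lowers the barrier, counted from the separated molecules, by 1.7 kcal/mol. Then, going from B3LYP-D3(BJ)/def2-SVP to ωB97X-D/6-311+G(d,p)//B3LYP-D3(BJ)/def2-SVP, in electronic energy in the gas phase, raises the barrier, counted from the separated molecules, by 3.7 kcal/mol.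

Where does the step lead? The step shows a reaction energy that comes to -7.2 kcal/mol in electronic energy between the minima at the two ends of the path at B3LYP-D3(BJ)/def2-SVP in the gas phase. The step carries a reaction energy that comes to -10.8 kcal/mol in electronic energy between the minima at the two ends of the path at ωB97M-V/def2-TZVP//B3LYP-D3(BJ)/def2-SVP in the gas phase.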